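Every bond stays in place through this step, and the same drawing serves for both sides of it: `COc1ccc2c(c1)c[c:7]([C:4](=[O:1])[N:2]1[CH2:3]C(=O)N(Cc3ccccc3)[C@@H](N3CCc4ccccc43)[CH2:6]1)[nH:5]2`

Read it with me, from the left. A methoxy group sits on the benzene half of an indole, and the indole nitrogen N5 keeps its hydrogen. C7, the ring carbon bonded to N5, carries the carbonyl carbon C4, which holds the oxygen O1. C4 is bonded in turn to N2, a nitrogen inside a saturated ring. Two methylene groups flank N2 in that ring. C3 leads to the ring's lactam carbonyl, whose nitrogen carries a benzyl group. C6 leads to the stereocentre, which bears the nitrogen of an indoline.

The motion is a rotation about the bond from carbon to nitrogen of a tertiary amide.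

Look at what sits on the axis C4-N2. The carbon end holds O1 and the indole at C7, and the nitrogen end holds the methylene groups C3 and C6. These are unlike neighbours, one beside a lactam carbonyl and the other beside a stereocentre, and that is why the drawing cannot tell you the two sides are equal.

Every geometry and energy below has a single origin. Both geometries and energies were taken from the neural network potential OrbMol v2.

Now the drawing leaves you some questions. Which methylene group keeps O1 company? The side of O1 is held by C6 at the start and by C3 at the end. How does the turn run? At the transition state the torsion O1-C4-N2-C3 comes to 64°; it is about 150° at the start and about 0° at the end. The torsion angle O1-C4-N2-C6 is about 0° at the start, -60° in the transition structure and about -150° at the end. At the saddle point C6 and C3 straddle the carbonyl plane and lean toward O1.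

What happens to the axis itself? C4-N2 is 1.44 Å at the transition state, against 1.37 Å at the start and 1.37 Å at the end. And the carbonyl? C4-O1 runs from 1.22 Å at the start to 1.21 Å in the transition structure and to 1.22 Å at the end. What does N2 do with its three bonds? At the start the total of the bond angles around N2 is 354°, at the saddle point about 335°, at the end 352°.

Does the indole simply wait at C7? A turn about C7-C4 comes with the motion. The departure from flat about C7-C4 reads about 0° at the transition state, against about 20° at the start and about 20° at the end.

OrbMol v2 imitates ωB97M-V with def2-TZVPD.

That leaves the energies, and you need their scale first. Numbers mean gas-phase electronic energy, measured from the first minimum. The motion demands a climb of 11.8 kcal/mol to the saddle point. A single initial conformer lies behind the barrier. Your tally then gains 10.3 kcal/mol for the reverse step. Counted from the start, the final form is 1.5 kcal/mol higher.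

One last note belongs beside those figures. Only one of the two paths over the top was followed.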